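Notes to self on the diazo compound plus bromoalkyne cycloaddition, `Clc1ccc([CH:3]=[N+:1]=[N-:4])cc1.C[C:2]#[C:5]Br>>C[C:2]1=[C:5](Br)[N:4]=[N:1][C@H:3]1c1ccc(Cl)cc1`.

Start with what sits where. In `Clc1ccc([CH:3]=[N+:1]=[N-:4])cc1` the carbon C3 bears one hydrogen and the para-chlorophenyl ring, and it is joined to N1, which carries the formal positive charge. N4 is the terminal nitrogen and carries the formal negative charge. In `C[C:2]#[C:5]Br` the alkyne carbon C2 bears the methyl group and C5 bears the bromine. The product `C[C:2]1=[C:5](Br)[N:4]=[N:1][C@H:3]1c1ccc(Cl)cc1` is a five-membered ring with two nitrogens next to each other.

Bonds, read from the drawings. Two bonds form: C3-C2 is a new bond from the diazo carbon to the methyl-bearing carbon, and N4-C5 is a new bond from the terminal nitrogen to the bromine-bearing carbon. C3-N1 drops to a single bond. The triple bond C2-C5 is drawn as a double bond in the product. The atoms C3, N1, N4, C5 and C2 are the ones that react, and at the transition state they form a ring of five atoms. C3 ends up with four different neighbours, so it is a stereocentre in the product.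

Questions to carry along the path. Where do the atoms of the two new bonds stand near the start of the stretch, and what is the energy there? Where on the path does the transition state lie, and how high is it? Does everything happen in one go, or is there a pause along the way? Where does each new bond pass the midpoint of its change?

Conventions, so I do not mix things up afterwards: the level is B3LYP-D3(BJ)/def2-SVP in the gas phase and the energies are given in electronic energy, unless something else is named; a barrier is counted from the complex of the two partners; the bond orders are of Wiberg's kind, in the IAO basis.

Look at the two gaps between the partners near the reactant end: 4% into the stretch of the path in which the bonds change, the electronic energy at B3LYP-D3(BJ)/def2-SVP in the gas phase stands at 14.1 kcal/mol above the complex of the two partners; C3-C2 is 2.63 Å long (bond order 0.07), N4-C5 is 2.57 Å long (0.06).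

Next thing to locate is the top. For the position, the transition state comes at 31% of the stretch of the path in which the bonds change, and judged by how far the bond changes have come, the transition state is early. The height of the saddle point comes out as a barrier in electronic energy above the complex of the two partners at B3LYP-D3(BJ)/def2-SVP in the gas phase that comes to 20.4 kcal/mol. The single-point check on the same geometry has a barrier in electronic energy above the complex of the two partners at ωB97M-V/def2-TZVP//B3LYP-D3(BJ)/def2-SVP in the gas phase that comes to 22.2 kcal/mol.

On the question of a pause, along the path the bonds change in one stage. For the midpoints, C3-C2 reaches half of its change at 48% of the stretch of the path in which the bonds change, and N4-C5 reaches half of its change at 53% of that stretch.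

Past those midpoints, look again at the same two contacts and at the energy on the product side: 76% into the stretch of the path in which the bonds change, the electronic energy at B3LYP-D3(BJ)/def2-SVP in the gas phase stands at 10.5 kcal/mol below the complex of the two partners; C3-C2 is 1.79 Å long (bond order 0.82), N4-C5 is 1.80 Å long (0.78).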